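Look at what sits on and beside the reacting atoms in this reaction: `COC(=O)[CH2:3][C:6]1([N+:5](C)(C)[O-:8])CCC1>>COC(=O)[CH:3]=[C:6]1CCC1.C[N:5](C)[OH:8]`. As drawn, from left to right, this step is a Cope elimination. What does C6 carry? C6 belongs to a four-membered carbon ring, and its fourth bond goes to N5. That nitrogen bears a formal positive charge, two methyl groups and O8, an oxygen with a formal negative charge. What stands beside C6? C3 does, a carbon with two hydrogens, one of them H3, and a methyl ester group. Which bonds change? H3 passes from C3 to O8: H3-C3 breaks and H3-O8 forms. C6-N5 breaks as well, and C3-C6 rises to a double bond. What do you have on the right? There are two molecules. One is `COC(=O)[CH:3]=[C:6]1CCC1`, where C3 carries the ester group and one hydrogen, and its double bond runs to the ring carbon C6. The other is `C[N:5](C)[OH:8]`, a neutral molecule, where the former H3 now sits on O8.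

All barriers rest on electronic energies from B3LYP-D3(BJ)/def2-SVP; every barrier is taken from the reactant at its lowest located minimum; every structure stays as optimised in the gas phase; a solvent model changes the energy alone. In the gas phase this step's barrier is 10.1 kcal/mol; in a conductor-like polarizable continuum model of acetonitrile it is 13.3 kcal/mol, a shift of +3.2 kcal/mol with the change of medium. Among the steps counted for the class, 73 in all, the median of the shifts is +4.5 kcal/mol, and +2.5 kcal/mol to +5.5 kcal/mol is the span of eight in ten; this step is one of the counted; it lies within that span. Turning to a further step of this class, the estimate of the barrier in the conductor-like model of acetonitrile is the value in the gas phase plus 4.5 kcal/mol; the margin that goes with the estimate is 2.0 kcal/mol, the span's greatest distance from the median; that margin is on the change of medium alone. For the step at hand, 10.1 kcal/mol plus 4.5 kcal/mol gives 14.6 kcal/mol; the calculation in the conductor-like model of acetonitrile gives 13.3 kcal/mol; the gap, 1.3 kcal/mol, lies inside the margin; without the 4.5 kcal/mol of the rule the gap is 3.2 kcal/mol.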